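A: Seeing the structures, the forecaster thought of a hydrogen shift over three carbons. The reactant is `[H]/N=C\C=C/C=O` and the product is `[H]/N=C\CC=C=O`.

B: Let us read the drawing ourselves. With labels the step is `[H]/N=C\[CH:1]=[CH:5]/[CH:2]=O>>[H]/N=C\[CH2:1][CH:5]=[C:2]=O`. H2 sits on the aldehyde carbon C2 in the reactant and on C1 in the product. C2-H2 breaks and C1-H2 forms. C5 stands between C1 and C2. What happens to its two bonds?

A: C5-C1 drops to a single bond. C2-C5 rises to a double bond, and the product has a ketene group where the reactant had its aldehyde. The reacting atoms C1, C5, C2 and H2 make a ring of four atoms at the saddle point.

B: How did the forecaster argue toward a barrier?

A: The forecaster pictured a tight bridge of four centres in which the hydrogen would be properly bound to neither carbon. It reasoned that the orbital phases of such a shift on one side of an allylic unit would be unfavourable. The forecaster judged that the substituents would give only weak help. On that reasoning it expected a very costly step.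

B: And the geometry?

A: The forecaster argued that a hydrogen in such a bridge would sit about equally distant from both carbons, whatever the energies of the two sides. It expected the new bond to C1 to be slightly longer than the breaking bond to C2. The forecaster concluded that the transition state would be central.

B: Then say where the numbers come from.

A: Gladly, and in full.

The RGD1 data set gives the saddle point and the energies: electronic energies at B3LYP-D3/TZVP in the gas phase, each side as the set optimised it. Ours, on the set's geometries, are the bond orders (Wiberg, IAO basis) and the IAO charges, at B3LYP-D3(BJ)/def2-SVP. The set assigned the saddle point to this reaction with a trained classifier, and it reports no path followed from it at a DFT level.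

B: Geometry to begin with. Where is H2 at the saddle point?

A: The calculation gives lengths of 1.59 Å for C1-H2 and 1.40 Å for C2-H2 at the transition state. In bond orders it gives C1-H2 with a bond order of 0.37 and C2-H2 with a bond order of 0.46.

B: What share of its change has each of them made?

A: On each bond in turn: C1-H2 has made 39% of its change in bond order, and C2-H2 has made 50% of its change in bond order. On the pair: the two forming and breaking bonds have made 44% of their change in bond order on average.

B: And the carbon skeleton under the bridge?

A: There the calculation gives C2-C5 with a bond order of 1.46 and C5-C1 with a bond order of 1.27. It also gives a synchronicity of 0.88 at the transition state.

B: Does H2 carry charge in the bridge?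

A: The calculation gives a charge of 0.06 e on H2 at the transition state, with a charge of 0.30 e on C2 and a charge of -0.07 e on C1.

B: Now the energies. How high is the saddle point?

A: The calculation gives a barrier above the reactant that comes to 71.5 kcal/mol.

B: And the two sides against each other?

A: It gives a reaction energy that comes to 0.7 kcal/mol. For the way back it gives a 70.8 kcal/mol reverse barrier above the product.

B: Take the items one by one. The forming bond?

A: On C1-H2: the blind forecast of 1.45 Å for C1-H2 at the transition state came out 0.14 Å too short, which counts as a hit.

B: The breaking bond?

A: On C2-H2: the forecast of 1.40 Å for C2-H2 came out exactly right, which counts as a hit.

B: The character of the transition state?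

A: On its position: the blind forecast that the transition state would be central holds: this is a central transition state.

B: And the barrier?

A: On the barrier: the blind forecast of 75.0 kcal/mol for the barrier came out 3.5 kcal/mol too high.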